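What could the forecaster see, and what not? It saw the drawn reaction `[H]/N=[C:5](\C)[CH2:2][CH2:3][OH:9]>>[CH2:3]=[CH2:2].[H]/N=[C:5](/C)[OH:9]`, the list of bonds that change, and the level and medium of the calculation. It saw no energy, no length and no bond order.

What do the structures say by themselves? In the reactant `[H]/N=[C:5](\C)[CH2:2][CH2:3][OH:9]` the imine carbon C5 bears a methyl group and a two-carbon chain, C2 and C3, and C3 bears the hydroxyl oxygen O9. On the product side stand `[CH2:3]=[CH2:2]` and `[H]/N=[C:5](/C)[OH:9]`. Between the two pictures C5-O9 forms. C2-C5 breaks, and C3-O9 breaks. C3-C2 rises to a double bond. The reacting atoms C5, C2, C3 and O9 make a ring of four.

How high did the forecaster put the barrier? The forecaster reasoned that a thermal transfer within four centres is electronically unfavourable, with no array of six atoms to spread the electrons. It reasoned that the oxygen would have to bond to the imine carbon at a poor angle while two strong single bonds were stretched. The forecaster judged the hydroxyl oxygen a poor nucleophile toward a neutral imine carbon, and it thought that no anion or strong donor was there to help. A very high barrier was therefore expected.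

How did it picture the saddle point? The forecaster expected both breaking bonds to be considerably stretched but not severed. The oxygen should then stand roughly between its two carbons. The forecaster reasoned that bond making and bond breaking were in balance and that the products would lie only moderately above the reactant, so it expected a central transition state.

What does the geometry look like? The calculation gives lengths of 1.58 Å for C5-O9 and 1.82 Å for C2-C5 and 1.86 Å for C3-O9 at the transition state.

How far has each bond changed there? A word on the measures: bond orders are Wiberg bond orders in the IAO basis and charges are IAO charges, at B3LYP-D3(BJ)/def2-SVP on the data set's geometries. On the new bond and the two breaking ones: C5-O9 stands at 67% of its change in bond order at the transition state, C2-C5 stands at 41% of its change in bond order, and C3-O9 stands at 53% of its change in bond order. For the three as a group, on average the three forming and breaking bonds stand at 54% of their change in bond order. The calculation also gives C3-C2 with a bond order of 1.25 and a synchronicity of 0.87 at the transition state.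

How are the energies counted? The convention is this: unless something else is named, an energy here is an electronic energy at B3LYP-D3/TZVP in the gas phase, and a barrier is counted from the reactant as the data set optimised it on its own. The RGD1 data set reports no path followed from this saddle point at a DFT level; it assigned the saddle point to this reaction with a trained classifier; the energies, at B3LYP-D3/TZVP, are the set's own, and the bond orders and charges are ours, at B3LYP-D3(BJ)/def2-SVP on the set's geometries.

How high is the climb? The calculation gives a barrier in electronic energy at B3LYP-D3/TZVP in the gas phase (above the reactant as the data set optimised it on its own) that comes to 74.4 kcal/mol. For the two sides it gives a reaction energy of 8.5 kcal/mol in electronic energy at B3LYP-D3/TZVP in the gas phase (between the molecules of the two sides, each as the data set optimised it on its own). For the back reaction it gives a 65.9 kcal/mol reverse barrier in electronic energy at B3LYP-D3/TZVP in the gas phase (above the separate products, each as the data set optimised it on its own).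

What became of the forecast? On the barrier: the blind forecast of 62.0 kcal/mol for the barrier in electronic energy at B3LYP-D3/TZVP in the gas phase (above the reactant as the data set optimised it on its own) came out 12.4 kcal/mol too low. On the carbon-carbon bond that breaks: the blind forecast of 2.15 Å for C2-C5 at the transition state came out 0.33 Å too long. On the carbon-oxygen bond that breaks: the forecast of 2.05 Å for C3-O9 came out 0.19 Å too long. On the position of the saddle point: the blind forecast that the transition state would be central holds: the saddle point is central.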